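At the reactant end of the path, before any bond has started to change, there is one molecule, and it is bicyclic. The step as drawn, with labels on the atoms that take part, is `C[Si](C)(C)[C:5]1=[CH:6][C@@H:10]2[O:2][C:3](=O)[C@H:8]1[CH:7]=[C:1]2C(F)F>>C[Si](C)(C)[c:5]1[cH:6][cH:10][c:1](C(F)F)[cH:7][cH:8]1.O=[C:3]=[O:2]`. As drawn, from left to right, this step is a retro-Diels-Alder loss of carbon dioxide from the bicyclic adduct of a 2-pyrone and an alkyne. The reactant has two bridgehead carbons, C8 and C10, each bearing one hydrogen. Three bridges join them. One bridge is the two-carbon unit C5-C6, a double bond; a second is the two-carbon unit C7-C1, also a double bond; the third is the two-atom unit C3-O2, in which C3 is a carbonyl carbon with its own exocyclic oxygen and O2 is the ring oxygen of a cyclic ester. Read around the carbon bridges, the molecule holds a six-membered carbocycle of C8, C5, C6, C10, C1 and C7, with its two double bonds opposite each other. Read through the ester bridge, it holds two other six-membered rings, each containing C3 and O2. The two substituents stand on the alkene carbons. C5 bears a trimethylsilyl group, carries no hydrogen and is bonded directly to the bridgehead C8. C1 bears a difluoromethyl group, carries no hydrogen and is bonded directly to the bridgehead C10. C6 and C7 each carry one hydrogen. C8, the carbon that holds the carbonyl carbon, has the silyl-bearing carbon as a neighbour; C10, the carbon that holds the ring oxygen, has the difluoromethyl-bearing carbon as a neighbour. Two bonds break: C8-C3 and C10-O2. They lie at the two ends of the ester bridge, and no bond forms between atoms that were apart. C3 and O2 leave as carbon dioxide, `O=[C:3]=[O:2]`: O2-C3 rises to a double bond, and C3 keeps its carbonyl oxygen. The six carbons remain and make up the benzene ring of `C[Si](C)(C)[c:5]1[cH:6][cH:10][c:1](C(F)F)[cH:7][cH:8]1`. In that ring, C8-C5, C8-C7, C6-C10 and C10-C1, drawn single in the reactant, and C5-C6 and C7-C1, drawn double in the reactant, all stand as ring bonds of the arene. C5 and C1 lie opposite each other in the ring, and the trimethylsilyl and difluoromethyl groups are para to one another in the product. The hydrogens on C6, C7, C8 and C10 stay on their carbons. Counted from the minimum at the reactant end of the path, the energies are electronic, at B3LYP-D3(BJ)/def2-SVP in the gas phase; how far a bond has come is measured by the share made of its change in Wiberg bond order from end to end of the path. 14.6 kcal/mol is the barrier, -50.5 kcal/mol the reaction energy. At the saddle point C8-C3 measures 1.73 Å (bond order 0.66) and C10-O2 measures 1.93 Å (bond order 0.44). The 372 steps of its class, computed alike, have a median of 39% for how far the two breaking bonds have come at the saddle point, and eight of ten lie between 36% and 41%; here it is 39% on the mean: this step lies inside that span. Cut in two at their median reaction energy, -53.4 kcal/mol, these steps stand so: the more downhill half has its saddle points at a median of 39%, the other half at 39%: within a point of each other: in this class the two halves do not part; this step is of the less downhill half. The 167 classes computed alike, cut in three by their median reaction energies: in the most downhill third (-107.9 kcal/mol to -35.0 kcal/mol) the classes' saddle points lie at a median of 26%, in the middle third at 39%, in the third at the uphill end (-7.8 kcal/mol to +38.4 kcal/mol) at 51%; this step's class, at -53.4 kcal/mol, is of the first third; for related steps textbooks know this direction, the more downhill the earlier the saddle point, as the Hammond postulate. Over the steps of this step's class the bond in C8-C3's place is the further along at the saddle point in 0 of every 100, the one in C10-O2's place in 83; in 17 the two are level or no call can be made; in this step C10-O2 is the further along. Eight of ten or more of the steps of this step's class keep within 3 points of its median; allow for as much on a next step of the class.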